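I start from the reaction as drawn: `C[C:3](C)([OH:1])[C@H:7](N)[C:6](N)=O>>C[C:3](C)=[CH:7]N.N[C:6](=O)[OH:1]`. The forecaster thought of a concerted four-center fragmentation.

I check the atoms myself before going further. C3 carries two methyl groups and the hydroxyl oxygen O1. C7 carries an amino group and one hydrogen, and it joins C3 to C6. C6 is the amide carbon, with its carbonyl oxygen and its own amino group. On the right side of the arrow there are two molecules. O1 is now bonded to C6 and keeps its hydrogen. So two bonds break, C7-C6 and C3-O1, and one forms, C6-O1. C3-C7 rises to a double bond. Every hydrogen stays on its atom as drawn. The reacting atoms C3, C7, C6 and O1 make a ring of four atoms at the transition state.

Now I follow the forecaster's reasoning. It thought the whole change would run as one four-electron shift within that closed ring. It reasoned that O1 would leave C3 and attack C6 as C7-C6 broke. It judged such a shift to be intrinsically unfavorable.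

Then come the substituents. The two methyl groups on C3 should let that carbon build partial positive character. The amino group on C7 should push electron density into the developing C3-C7 double bond. The forecaster judged this help to be modest. The amino group on C6 should deactivate the amide carbon toward the incoming oxygen. The forecaster reasoned that the amide nitrogen could offer no direct assistance. From all this it expected a barrier above typical pericyclic values. It guessed a figure for that barrier.

Next comes the geometry. The forecaster reasoned that bond formation at C6 would drive the release of C7-C6. It expected the oxygen transfer to be well underway with the carbon-carbon cleavage trailing. It guessed one distance for C6-O1 and one for C7-C6. It expected C3-O1 to be stretched too. The forecaster concluded that the transition state would be central.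

I turn to the calculation now and take one item at a time. Energies are given in electronic energy at B3LYP-D3(BJ)/def2-SVP in the gas phase, unless something else is named, and a barrier is counted from the minimum at the reactant end of the path.

I commit to the climb first. The calculation gives a barrier of 71.5 kcal/mol in electronic energy above the minimum at the reactant end of the path at B3LYP-D3(BJ)/def2-SVP in the gas phase. The blind forecast of 52.0 kcal/mol for the barrier in electronic energy above the minimum at the reactant end of the path at B3LYP-D3(BJ)/def2-SVP in the gas phase lies 19.5 kcal/mol under the calculated value. The step itself comes with a 4.2 kcal/mol reaction energy in electronic energy between the minima at the two ends of the path at B3LYP-D3(BJ)/def2-SVP in the gas phase.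

Now I go through the ring, bond by bond. The new bond ends with C6-O1 measuring 1.35 Å at the product end of the path. The saddle point has C6-O1 measuring 1.62 Å at the transition state. The forecast of 1.85 Å for C6-O1 is 0.23 Å longer than the calculated value.

The breaking carbon-carbon bond is next. It starts from C7-C6 measuring 1.54 Å at the reactant end of the path. The optimised transition state has C7-C6 measuring 1.88 Å at the transition state. The forecast of 2.05 Å for C7-C6 is 0.17 Å longer than the calculated value.

One bond of the ring remains. The bond to the departing oxygen starts from C3-O1 measuring 1.43 Å at the reactant end of the path, and the saddle point has C3-O1 measuring 1.95 Å at the transition state.

Distances alone leave me short of a full view of the ring. Before I read any bond order, I fix my terms: the charges are IAO charges and the bond orders are of Wiberg's kind, in the IAO basis. The saddle point holds C6-O1 with a bond order of 0.61 at the transition state and C7-C6 with a bond order of 0.52. Beside them stand C3-O1 with a bond order of 0.35 and C3-C7 with a bond order of 1.21. The bond order of C3-O1 at the transition state, 0.35, is smaller than that of C7-C6, 0.52.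

Charges come next. I give each atom two values, one for each point. The amide carbon carries a charge of 0.42 e on C6 at the reactant end of the path, and then a charge of 0.53 e on C6 at the transition state. Its neighbour carries a charge of -0.06 e on C7 at the reactant end of the path, and then a charge of -0.15 e on C7 at the transition state. The calculation puts a charge of 0.24 e on C3 at the reactant end of the path, and then a charge of 0.23 e on C3 at the transition state. The oxygen has a charge of -0.55 e on O1 at the reactant end of the path, and then a charge of -0.54 e on O1 at the transition state.

How far have the bonds come at the saddle point? C6-O1 has covered 57% of the way to its product bond order. C7-C6 has covered 45% of the way to its product bond order. C3-O1 has covered 63% of the way to its product bond order. The three forming and breaking bonds have made 55% of their change in bond order on average. Alongside this stands a synchronicity of 0.91 at the transition state. Along the path the bonds change in one stage. The blind forecast that the transition state would be central holds: the saddle point is central.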